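I begin with what is drawn. The diene is `N#C/[CH:9]=[CH:8]/[CH:2]=[CH2:5]`. The cyano group sits on C9, at one end of the four-carbon chain. C5, at the other end, is a methylene end with no substituent. The aldehyde is `CC(C)[CH:6]=[O:4]`. C6 carries the isopropyl group and one hydrogen, and O4 is double-bonded to C6.

I see two ways to join them. On the ortho side, C9-C6 forms and C5-O4 forms: `N#C/[CH:9]=[CH:8]/[CH:2]=[CH2:5].CC(C)[CH:6]=[O:4]>>CC(C)[C@@H:6]1[C@@H:9](C#N)[CH:8]=[CH:2][CH2:5][O:4]1`. On the meta side, C5-C6 forms and C9-O4 forms: `N#C/[CH:9]=[CH:8]/[CH:2]=[CH2:5].CC(C)[CH:6]=[O:4]>>CC(C)[C@H:6]1[CH2:5][CH:2]=[CH:8][C@@H:9](C#N)[O:4]1`. Either way, two bonds form and the reacting atoms make a ring of six atoms at the transition state. Either way, C6-O4, C9-C8 and C2-C5 drop to single bonds and C8-C2 rises to a double bond. Each side also splits by shape, and I now have four paths. Exo ortho leads to `CC(C)[C@H]1OCC=C[C@@H]1C#N`, endo ortho to `CC(C)[C@@H]1OCC=C[C@@H]1C#N`, endo meta to `CC(C)[C@H]1CC=C[C@@H](C#N)O1` and exo meta to `CC(C)[C@@H]1CC=C[C@@H](C#N)O1`.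

What would one expect from the structures alone? The forecaster reasoned that the cyano group would make C5 the electrophilic end of the diene. It reasoned that O4 would be the nucleophilic end of the aldehyde. The forecaster argued that the ortho paths would pair these two atoms, and that the meta paths would demand the opposite polarity. The forecaster expected that both ortho paths would lie below both meta paths. It thought that the isopropyl group would settle the choice between exo and endo. The forecaster expected that exo would lie below endo on both sides. The expected order would run exo ortho, endo ortho, exo meta, endo meta.

What follows is electronic energy at ωB97M-V/def2-TZVP on geometries from B3LYP-D3(BJ)/def2-SVP in the gas phase wherever nothing else is named, with each barrier counted from the separated molecules. As for the four barriers, the blind forecast that the barriers would rise in the order the exo ortho path, the endo ortho path, the exo meta path and the endo meta path does not hold: in rising order of the barrier in electronic energy above the separated molecules at ωB97M-V/def2-TZVP//B3LYP-D3(BJ)/def2-SVP in the gas phase: the endo ortho path, 26.2 kcal/mol, and the exo ortho path, 26.4 kcal/mol, about the same; the endo meta path, 28.7 kcal/mol; the exo meta path, 29.9 kcal/mol.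

I set the two ortho paths side by side. The barrier in electronic energy above the separated molecules at ωB97M-V/def2-TZVP//B3LYP-D3(BJ)/def2-SVP in the gas phase of the endo ortho path and that of the exo ortho path lie 0.2 kcal/mol apart, which counts as about the same. The endo ortho path and the exo ortho path lie too close to name a winner. Now the two endo paths, one ortho and one meta: the barrier in electronic energy above the separated molecules at ωB97M-V/def2-TZVP//B3LYP-D3(BJ)/def2-SVP in the gas phase of the endo meta path lies 2.5 kcal/mol above that of the endo ortho path. For all four, the calculation comes to a range of 3.7 kcal/mol between the lowest and the highest value of the barrier in electronic energy above the separated molecules at ωB97M-V/def2-TZVP//B3LYP-D3(BJ)/def2-SVP in the gas phase in the series.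

Now the transition states. The bond orders are of Wiberg's kind, in the IAO basis, at B3LYP-D3(BJ)/def2-SVP. I start with the exo ortho path. There, C9-C6 has covered 39% of the way to its product bond order at the transition state of the exo ortho path, and C5-O4 has covered 47% of the way to its product bond order. I move to the endo ortho path. Here, C9-C6 has covered 42% of the way to its product bond order at the transition state of the endo ortho path, and C5-O4 has covered 47% of the way to its product bond order. I commit to the plain reading of that pair: C5-O4 and C9-C6 are about equally far along at the transition state of the endo ortho path.

The meta side has its new bonds on other atoms. I take the endo meta path. In this structure, C5-C6 has covered 52% of the way to its product bond order at the transition state of the endo meta path, and C9-O4 has covered 35% of the way to its product bond order. I finish with the exo meta path. In the calculation, C5-C6 has covered 51% of the way to its product bond order at the transition state of the exo meta path, and C9-O4 has covered 34% of the way to its product bond order.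

Where do the four stand along the reaction? The transition state is central in all four paths. How evenly do the two new bonds form on each path? In rising order of the synchronicity at the transition state: the exo meta path, 0.79, and the endo meta path, 0.81, about the same; the exo ortho path, 0.91, and the endo ortho path, 0.95, about the same.

The products come next. In the calculation, in rising order of the reaction energy in electronic energy between the separate, relaxed molecules of the two sides at ωB97M-V/def2-TZVP//B3LYP-D3(BJ)/def2-SVP in the gas phase: the endo ortho path, -24.5 kcal/mol, and the exo ortho path, -24.5 kcal/mol, about the same; the exo meta path, -23.4 kcal/mol; the endo meta path, -21.8 kcal/mol.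

Does the reaction energy go along with the barrier here?

Among the four paths, in four of the five pairs that differ in both, the lower barrier in electronic energy above the separated molecules at ωB97M-V/def2-TZVP//B3LYP-D3(BJ)/def2-SVP in the gas phase goes with the lower reaction energy between the separate, relaxed molecules of the two sides, in the other one with the higher.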